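`N[C:1]1([NH:3][C:4](=O)O)O[CH2:5]1`

The opening question is which bonds change, and the answer is that in step 1 C5-C4 forms and C5-C1 and C4-N3 break. What does that do to the molecule, and what does it leave behind? The reactant is `NC1(NC(=O)O)CO1`, with labels `O=[C:4](O)[NH:3][C:1]1([NH2:2])O[CH2:5]1`. Read the drawing with care. C1, C5 and an oxygen make a ring of three atoms. C1 also carries an amino group, N2, and a second nitrogen, N3. N3 in turn holds the carboxyl carbon C4. Now set the product beside it: `[H]/N=C(\N)OCC(=O)O`, with labels `[H]/[N:3]=[C:1](/O[CH2:5][C:4](=O)O)[NH2:2]`. Here the small ring is gone and an open chain is left. C1 holds the amino nitrogen N2 and the oxygen, and that oxygen bridges to the methylene carbon C5. C5 now holds the carboxyl carbon C4. N3 has given up its carboxyl group and is drawn with a double bond to C1. There is one molecule on either side, and nothing is added or split off.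

A drawing says what changes but says nothing of the cost. How high is the saddle point between these two pictures? An energy needs its convention stated. At B3LYP-D3/TZVP in the gas phase, all energies are electronic energies, without zero-point or thermal corrections; a barrier counts from the side before its step, each molecule optimised on its own. From the RGD1 data set come the energies, at B3LYP-D3/TZVP; from us the bond orders and charges, at B3LYP-D3(BJ)/def2-SVP on its geometries; the set tied each saddle point to its reaction by a trained classifier and reports no path followed from any of them at a DFT level. The data set lists step 1 in the opposite direction: there the side told here as the reactant is listed as the product, and the barrier told here is counted from the data set's own energies of the saddle point and of that side. With that fixed, the calculation finds a barrier of 57.3 kcal/mol for step 1. And where does the open chain lie? Beside the barrier stands a reaction energy of -14.0 kcal/mol for step 1.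

What does the saddle point itself look like? The reacting atoms C1, N3, C4 and C5 form a ring of four atoms there. The distances come out as C5-C1 at 2.00 Å and C4-N3 at 1.44 Å and C5-C4 at 2.29 Å at the saddle point of step 1. A distance is one measure of a bond, and a bond order is another. On terms: by bond order is meant the Wiberg bond order in the IAO basis, by charge the IAO charge, at B3LYP-D3(BJ)/def2-SVP on the data set's geometries. On that measure the two breaking bonds show C5-C1 with a bond order of 0.31 at the saddle point of step 1 and C4-N3 with a bond order of 0.94. The forming bond appears as C5-C4 with a bond order of 0.24, and beside it stands C1-N3 with a bond order of 1.14.

Now the labels have to carry over into a further entry of the data set. What are they worth there? One atom, one label, from the first structure to the last: that is our bookkeeping. Among like atoms of a molecule the calculations do not say which one carries a label on.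

Which bonds change in the second step? In step 2 C5-C1 and C4-N2 form and C5-C4 and C1-N2 break. Read this off the drawings as well. In the reactant, the open chain, C5 holds the carboxyl carbon C4 and C1 holds the amino nitrogen N2. Two molecules stand on the product side: `[H]/N=C1\CO1`, with labels `[H]/[N:3]=[C:1]1/O[CH2:5]1`, and `NC(=O)O`, with labels `O=[C:4](O)[NH2:2]`. In the ring molecule, C5 is bonded to C1, and with the oxygen between them they close a ring of three atoms. N3 sits outside that ring, doubly bonded to C1. The other molecule is the carboxyl group with the amino nitrogen N2 on its carbon C4.

How high is the barrier here? The computed value is a barrier of 98.6 kcal/mol for step 2. And what of the two products? They come with a reaction energy of 40.1 kcal/mol for step 2. The other direction has a reverse barrier of 58.5 kcal/mol for step 2.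

What is the shape of this saddle point? Here too the reacting atoms, C1, N2, C4 and C5, form a ring of four atoms. The optimised structure has C5-C1 at 1.82 Å and C4-N2 at 1.49 Å and C5-C4 at 2.41 Å and C1-N2 at 1.65 Å at the saddle point of step 2. Which bond order belongs to each distance? The two forming bonds show C5-C1 with a bond order of 0.40 and C4-N2 with a bond order of 0.85. The two breaking bonds show C5-C4 with a bond order of 0.19 and C1-N2 with a bond order of 0.65.

What has changed between the outer structures? From the first structure to the last, by the labels: C4-N2 is there at the end and was not at the start; C4-N3 and C1-N2 were there at the start and are not at the end; C5-C4 forms and breaks again on the way; C5-C1 breaks and forms again on the way.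

The last side is reached, and a sceptic asks what entitles anyone to lay the two steps end to end. We have joined these steps, which the data set holds as separate entries: one entry's product is the next entry's reactant, and its energies in the two entries agree within 0.05 kcal/mol. The numbers do not say that a molecule would take this road.

The next two statements concern the barriers and the molecule that stands between the two saddle points. The way on from the product of step 1, 98.6 kcal/mol to get over step 2's saddle point, is higher than the way back, 71.3 kcal/mol to get over step 1's. On the barriers side by side: step 2 has the largest barrier, 98.6 kcal/mol, which is also the largest rise to any later saddle point: judged by electronic energy, it is the slowest step of this chain.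

The remaining statements are about heights on the chain as a whole. The highest point of this chain is the saddle point of step 2, 84.6 kcal/mol above the starting molecule. How does that height come out of the numbers of the single steps? Step 2's barrier, 98.6 kcal/mol, is counted from the product of step 1, which lies 14.0 kcal/mol below the starting molecule: so the saddle point of step 2 lies 84.6 kcal/mol above the starting molecule. And where does this road stop? The end of this chain lies 26.1 kcal/mol above the starting molecule.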